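Which bonds have to be made and broken, atom by atom, in `C[C:9]#[N+:2][O-:5].FC(F)(F)[N:4]=[CH2:7]>>C[C:9]1=[N:2][O:5][CH2:7][N:4]1C(F)(F)F`?

The step drawn here, read from left to right, is a 1,3-dipolar cycloaddition of a nitrile oxide to an imine.

Two bonds have to be made, C9-N4 and O5-C7, and no pair of atoms bonded on the left side comes apart on the right. The left side holds two molecules. In the nitrile oxide, C9 carries a methyl group and is triple-bonded to N2; N2 bears the formal positive charge and is joined by a single bond to O5, which bears the formal negative charge. In the imine, N4 and C7 share a double bond; C7 is a methylene end with its two hydrogens, and N4 bears the trifluoromethyl group. The right side holds one neutral molecule with a ring of five atoms, in which O5 stands between N2 and C7, and N4 stands between C7 and C9. C9-N2 drops to a double bond, and N4-C7 drops to a single bond. The formal charges on N2 and O5 are gone. C9 is now bonded to N2, N4 and its methyl carbon, and N4 to C9, C7 and the trifluoromethyl carbon.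

Both levels are run on one set of geometries, from B3LYP-D3(BJ)/def2-SVP; reaction energies are differences between the separate, relaxed molecules of the two sides; electronic energies in the gas phase are used throughout.

The reaction energy of this step is -40.9 kcal/mol at B3LYP-D3(BJ)/def2-SVP, -35.4 kcal/mol at B3LYP-D3(BJ)/def2-TZVP: the reaction energy shifts by +5.5 kcal/mol.

Among the 74 steps counted for this class, the same change of level shifts the reaction energy by +5.4 kcal/mol in the median, by +4.2 kcal/mol to +6.8 kcal/mol in eight of ten; among those counted, this step lies inside that span.

On a further step of the class, its reaction energy at B3LYP-D3(BJ)/def2-SVP plus 5.4 kcal/mol stands for the one at B3LYP-D3(BJ)/def2-TZVP, usually to within 1.4 kcal/mol, as far as that span reaches from the median; that margin is on the change of level alone.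

Worked on this step, -40.9 kcal/mol plus 5.4 kcal/mol makes -35.5 kcal/mol; at B3LYP-D3(BJ)/def2-TZVP the calculation gives -35.4 kcal/mol; the two values lie 0.1 kcal/mol apart, inside the margin.

How often such an estimate holds was counted on some computed cases of the class; for further cases it may hold less often.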